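Look first at what sits where in the two molecules. In `C[N:9]=[N+:2]=[N-:7]` a methyl group sits on N9, and N7 at the other end of the chain carries no group at all. In `Brc1ccc([C:8]#[CH:5])cc1` the bromophenyl ring sits on C8, and C5 carries a hydrogen. What can happen when these two meet? Each end of the azide can reach either alkyne carbon, and that gives you a fork. On one branch you get `C[N:9]=[N+:2]=[N-:7].Brc1ccc([C:8]#[CH:5])cc1>>C[n:9]1[n:2][n:7][c:8](-c2ccc(Br)cc2)[cH:5]1`: N9-C5 forms, N7-C8 forms, and the ring carbon bearing the aryl group ends up bonded to N7. This is the substituted carbon at terminal nitrogen path, with product `Cn1cc(-c2ccc(Br)cc2)nn1`. On the other branch you get `C[N:9]=[N+:2]=[N-:7].Brc1ccc([C:8]#[CH:5])cc1>>C[n:9]1[n:2][n:7][cH:5][c:8]1-c1ccc(Br)cc1`: N9-C8 forms, N7-C5 forms, and the aryl group ends up on the carbon beside the methyl-bearing nitrogen. This is the substituted carbon at substituted nitrogen path, with product `Cn1nncc1-c1ccc(Br)cc1`. Either way the product is a five-membered ring holding all three nitrogens and both alkyne carbons.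

What should you expect from the structures alone? The forecaster mistakenly reasoned that N7 would carry the azide's nucleophilic character and that N9 would be the more electrophilic end; in fact the substituted N9 is the nucleophilic end and the terminal N7 the electrophilic one. The forecaster expected the bromophenyl group to polarize the triple bond, with C5 the better acceptor site and C8 the better partner for the supposedly electrophilic nitrogen, though it was probably mistaken about C8, since an arylacetylene usually takes an electrophile at its terminal carbon. The forecaster's matching would put N7 on C5 and N9 on C8. The forecaster thought that the methyl group and the ring would then share one region of space, but it judged that this penalty should stay too small to overturn the electronic preference. The forecaster expected that the substituted carbon at substituted nitrogen path would have the lower barrier, and it guessed a size for the gap as well.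

Energies are given in electronic energy at ωB97M-V/def2-TZVP//B3LYP-D3(BJ)/def2-SVP in the gas phase and a barrier is counted from the separated molecules, unless something else is named. On the ranking of the two paths, the blind forecast that the substituted carbon at substituted nitrogen path would have the lower barrier holds: the barrier in electronic energy above the separated molecules at ωB97M-V/def2-TZVP//B3LYP-D3(BJ)/def2-SVP in the gas phase on the substituted carbon at substituted nitrogen path, 19.0 kcal/mol, is lower than that on the substituted carbon at terminal nitrogen path, 20.2 kcal/mol. The blind forecast of 1.2 kcal/mol for the gap by which the substituted carbon at substituted nitrogen path would lie below the other, both barriers taken in electronic energy above the separated molecules at ωB97M-V/def2-TZVP//B3LYP-D3(BJ)/def2-SVP in the gas phase, came out exactly right, which counts as a hit. The substituted carbon at substituted nitrogen path is favoured over the substituted carbon at terminal nitrogen path, of the paths computed, and the barrier in electronic energy above the separated molecules at ωB97M-V/def2-TZVP//B3LYP-D3(BJ)/def2-SVP in the gas phase of the substituted carbon at substituted nitrogen path lies 1.2 kcal/mol below that of the substituted carbon at terminal nitrogen path.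

Now walk each path up to its saddle point. By bond order is meant the Wiberg bond order in the IAO basis, by charge the IAO charge, at B3LYP-D3(BJ)/def2-SVP. What do you look for there? The two new bonds, one path at a time.

Take the path that joins N9 to C5. There N9-C5 at the transition state of the substituted carbon at terminal nitrogen path, 2.14 Å, is shorter than N7-C8, 2.28 Å. And the progress of the two bonds? At the transition state of the substituted carbon at terminal nitrogen path, N9-C5 and N7-C8 are about equally far along. Cross to the branch that joins N9 to C8. Here N9-C8 at the transition state of the substituted carbon at substituted nitrogen path, 2.24 Å, is longer than N7-C5, 2.12 Å. And the progress on this branch? At the transition state of the substituted carbon at substituted nitrogen path, N7-C5 and N9-C8 are about equally far along. Where do these saddle points stand on the way from reactants to product? The transition state is early in both paths.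

Next, the charges. What do you see on the azide ends? The two paths are about the same in the charge on N9 and the charge on N7, all at the transition state. What of the two alkyne carbons? The path that joins N9 to C5 has a charge of -0.19 e on C5 at the transition state of the substituted carbon at terminal nitrogen path and a charge of -0.06 e on C8. The path that joins N9 to C8 has a charge of -0.21 e on C5 at the transition state of the substituted carbon at substituted nitrogen path and a charge of -0.02 e on C8.

And the products? The reaction energy in electronic energy between the separate, relaxed molecules of the two sides at ωB97M-V/def2-TZVP//B3LYP-D3(BJ)/def2-SVP in the gas phase on the substituted carbon at substituted nitrogen path, -74.2 kcal/mol, is higher than that on the substituted carbon at terminal nitrogen path, -76.3 kcal/mol. One more pair of barriers is there for you to set beside the first: the barrier in electronic energy above the separated molecules at B3LYP-D3(BJ)/def2-SVP in the gas phase on the substituted carbon at substituted nitrogen path, 13.3 kcal/mol, is lower than that on the substituted carbon at terminal nitrogen path, 14.7 kcal/mol.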